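A: Take the bonds that have to change in `C[N+:5](C)([O-:4])[C@@:7]1(C2OCCO2)CC[CH2:8]1>>C[N:5](C)[OH:4].C1COC([C:7]2=[CH:8]CC2)O1`: H8-O4 forms, H8-C8 breaks and C7-N5 breaks.

B: Where do those atoms sit in the reactant?

A: N5 carries a formal positive charge and two methyl groups, and O4, bonded to it, carries a formal negative charge. N5 is bonded to C7, which also bears a ring with two oxygens. C8 is the ring neighbour of C7 and holds H8.

B: What rings are we dealing with?

A: The reactant holds a four-membered carbon ring, and the ring with two oxygens has five members.

B: And on the product side?

A: Two molecules leave the step. In one, O4 holds the former H8 and stays bonded to N5, which is now neutral. In the other, C8-C7 rises to a double bond inside the carbon ring. As drawn, from left to right, this step is a Cope elimination.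

B: Then here are my questions. How high is the saddle point? From which zero is that height counted? How far does the number move from one level of theory to another? And where does the path end?

A: For the height we need a convention: unless something else is named, an energy here is an electronic energy at ωB97M-V/def2-TZVP on geometries from B3LYP-D3(BJ)/def2-SVP in the gas phase and a barrier is counted from the reactant at its lowest located minimum.

B: So what must the step clear?

A: The step has to clear a barrier of 30.9 kcal/mol in electronic energy above the reactant at its lowest located minimum at ωB97M-V/def2-TZVP//B3LYP-D3(BJ)/def2-SVP in the gas phase.

B: One molecule enters, so there are no separated partners to count from. What about the minimum at the reactant end of the path, as a starting point of its own?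

A: That count gives a barrier of 30.9 kcal/mol in electronic energy above the minimum at the reactant end of the path at ωB97M-V/def2-TZVP//B3LYP-D3(BJ)/def2-SVP in the gas phase.

B: Now hold the geometries and change the level. What comes out?

A: The barrier in electronic energy above the reactant at its lowest located minimum in the gas phase, always with the saddle point and the minima on both sides as optimised at B3LYP-D3(BJ)/def2-SVP, comes to 21.7 kcal/mol at B3LYP-D3(BJ)/def2-SVP, 23.3 kcal/mol at B3LYP/6-31G(d), 32.0 kcal/mol at M06-2X/6-31G(d) and 30.9 kcal/mol at ωB97M-V/def2-TZVP.

B: Take the level of the geometries as the reference. What is the shift for the next level in that list?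

A: With B3LYP-D3(BJ)/def2-SVP as the reference, B3LYP/6-31G(d)//B3LYP-D3(BJ)/def2-SVP gives a barrier, counted from the reactant at its lowest located minimum, that is 1.6 kcal/mol higher, in electronic energy in the gas phase.

B: And for the one after it?

A: With B3LYP-D3(BJ)/def2-SVP as the reference, M06-2X/6-31G(d)//B3LYP-D3(BJ)/def2-SVP gives a barrier, counted from the reactant at its lowest located minimum, that is 10.3 kcal/mol higher, in electronic energy in the gas phase.

B: Where does the step lead?

A: The step shows a reaction energy of 6.3 kcal/mol in electronic energy between the minima at the two ends of the path at B3LYP-D3(BJ)/def2-SVP in the gas phase. The path ends with a reaction energy of 8.7 kcal/mol in electronic energy between the minima at the two ends of the path at ωB97M-V/def2-TZVP//B3LYP-D3(BJ)/def2-SVP in the gas phase.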